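`C/[N+:8]([CH2-:4])=[CH:9]/C.CC(=O)O[CH:2]=[CH2:5]>>CC(=O)O[C@H:2]1[C@H:9](C)[N:8](C)[CH2:4][CH2:5]1`

`C/[N+:8]([CH2-:4])=[CH:9]/C.CO[CH:2]=[CH2:5]>>CO[C@H:2]1[C@H:9](C)[N:8](C)[CH2:4][CH2:5]1`

The two reactions shown share their class: either one, taken from left to right as drawn, is a 1,3-dipolar cycloaddition of an azomethine ylide to an alkene.

The same azomethine ylide stands on the left-hand side of the acetoxy member and of the methoxy member. Its N8 carries a methyl group and the formal positive charge; N8 is joined by a double bond to C9, which bears a methyl group, and by a single bond to C4, a methylene end with the formal negative charge. The partner on the left-hand side of each member is an alkene, with C2 double-bonded to the methylene carbon C5. The right-hand side of each member is one molecule, a saturated ring of five atoms: C2, C9, N8, C4 and C5, drawn with a defined configuration at C2 and C9. Two bonds stand there that the left-hand side lacks: C9-C2 and C4-C5. C9-N8 drops to a single bond, C2-C5 drops to a single bond, and the formal charges on N8 and C4 are gone. The one group that is changed is bound through its oxygen to C2: an acetoxy group in the acetoxy member, a methoxy group in the methoxy member. On the left-hand side it sits on the alkene carbon C2, on the right-hand side on the ring carbon C2, an atom whose bonds change.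

Only the level changes; the reaction energies stay electronic and in the gas phase; one definition serves both members: right-hand side less left-hand side, taken between the separate, relaxed molecules of the two sides; lower means further towards the negative; at 1.0 kcal/mol or less apart, two reaction energies are too close to call; structures are not part of the comparison: reactants and products are those optimised at B3LYP-D3(BJ)/def2-SVP for both levels.

For the reaction energy at M06-2X/def2-TZVP the calculation returns -67.3 kcal/mol for the acetoxy member and -64.2 kcal/mol for the methoxy member, so that the acetoxy member lies 3.1 kcal/mol lower.

The reaction energies at ωB97M-V/def2-TZVP are -71.3 kcal/mol (the acetoxy member) and -68.4 kcal/mol (the methoxy member); the acetoxy member's reaction energy is the lower of the two, by 2.9 kcal/mol.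

Subtracting the acetoxy member's reaction energy from the methoxy member's gives the energy of a formal exchange: the methoxy member's reaction forwards, the acetoxy member's backwards.

The shifts from M06-2X/def2-TZVP to ωB97M-V/def2-TZVP are -4.0 kcal/mol (the acetoxy member) and -4.2 kcal/mol (the methoxy member): the difference goes from +3.1 kcal/mol to +2.9 kcal/mol, a change of 0.2 kcal/mol.

The count for this class covers 381 pairs built from 354 reactions: a reaction energy shifts by 4.5 kcal/mol in the median, a difference by 0.3 kcal/mol (sizes only); eight in ten differences change by 0.7 kcal/mol at most; ranking is possible at M06-2X/def2-TZVP for 293 pairs: at ωB97M-V/def2-TZVP the ranking comes out the same in 272, opposite in none, too close to call in 21; this pair was itself counted.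

Looking ahead to the next pair of this class, the difference at M06-2X/def2-TZVP serves as the estimate at ωB97M-V/def2-TZVP, to within 0.7 kcal/mol eight times out of ten; the lower member stays the lower in 272 of 293 pairs that can be ranked; for a single reaction energy the median shift is 4.5 kcal/mol, two times the difference's 0.3 kcal/mol or more; the accuracy of either level is not what these counts test.

The rule, applied to this pair, misses by 0.2 kcal/mol, within the 0.7 kcal/mol allowed; the ranking is the same both times: the acetoxy member lies lower at M06-2X/def2-TZVP and at ωB97M-V/def2-TZVP.

How often such an estimate holds was counted on some computed cases of the class; for further cases it may hold less often.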